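Let us look at what sits around the reacting atoms in `C/[N+:6]([CH2-:1])=[CH:5]/[C:4](C)=[O:8].C[C:9](CO)=[CH2:7]>>C[N:6]1[CH2:1][C@:9](C)(CO)[CH2:7][C@@H:5]1[C:4](C)=[O:8]`. On the left, C5 carries an acetyl group through C4, and N6 carries a methyl group and the bare methylene end C1. On the alkene, C9 carries a methyl group and a hydroxymethyl group, while C7 is a bare methylene end. As drawn, from left to right, this step is a 1,3-dipolar cycloaddition of an azomethine ylide to an alkene. Two bonds form, C5-C7 and C1-C9, and C7-C9 and C5-N6 each drop to a single bond. The product holds a five-membered ring with one nitrogen in it.

What might we say before any calculation? The forecaster reasoned that the acetyl group would stabilize the ylide by delocalization and raise the barrier. The forecaster thought that an alkene with only alkyl and hydroxymethyl groups should offer no strong match to the ylide. The forecaster reasoned that two new sigma bonds in place of one pi bond and a delocalized ylide should make the step strongly downhill. It thought that losing the acetyl conjugation and forming a quaternary carbon should temper that slightly.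

Now we need energies on the board. Unless the sentence names something else, read every energy as electronic energy at ωB97M-V/def2-TZVP on geometries from B3LYP-D3(BJ)/def2-SVP in the gas phase and every barrier as measured from the separated molecules. The saddle point comes out with a 3.5 kcal/mol barrier at ωB97M-V/def2-TZVP//B3LYP-D3(BJ)/def2-SVP in the gas phase, in electronic energy, above the separated molecules. The blind forecast of 14.0 kcal/mol for the barrier in electronic energy above the separated molecules at ωB97M-V/def2-TZVP//B3LYP-D3(BJ)/def2-SVP in the gas phase proved 10.5 kcal/mol too high.

Let us go through the kinds of energy one at a time. With zero-point energy we write a 5.6 kcal/mol barrier at ωB97M-V/def2-TZVP//B3LYP-D3(BJ)/def2-SVP in the gas phase, in electronic energy with zero-point energy, above the separated molecules. Enthalpy gives a 4.6 kcal/mol barrier at ωB97M-V/def2-TZVP//B3LYP-D3(BJ)/def2-SVP in the gas phase, in enthalpy, above the separated molecules. Next on the board goes a 20.0 kcal/mol barrier at ωB97M-V/def2-TZVP//B3LYP-D3(BJ)/def2-SVP in the gas phase, in free energy (harmonic, 1 atm), above the separated molecules.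

The treatment of low modes after Grimme places each vibration's entropy between that of a harmonic oscillator and that of a free rotor, the softer the vibration the closer to the rotor, while zero-point energy and enthalpy stay harmonic. That treatment gives us a 20.1 kcal/mol barrier at ωB97M-V/def2-TZVP//B3LYP-D3(BJ)/def2-SVP in the gas phase, in free energy (low modes after Grimme, 1 atm), above the separated molecules. Turning to the other standard state, we write an 18.1 kcal/mol barrier at ωB97M-V/def2-TZVP//B3LYP-D3(BJ)/def2-SVP in the gas phase, in free energy (harmonic, 1 M), above the separated molecules. Its counterpart with the Grimme treatment is an 18.2 kcal/mol barrier at ωB97M-V/def2-TZVP//B3LYP-D3(BJ)/def2-SVP in the gas phase, in free energy (low modes after Grimme, 1 M), above the separated molecules.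

So far we have counted from the separated molecules. The same saddle point also carries a 14.8 kcal/mol barrier at ωB97M-V/def2-TZVP//B3LYP-D3(BJ)/def2-SVP in the gas phase, in electronic energy, above the complex of the two partners. We also note an 18.4 kcal/mol barrier at ωB97M-V/def2-TZVP//B3LYP-D3(BJ)/def2-SVP in the gas phase, in free energy (harmonic, 1 atm), above the complex of the two partners.

Where does the step lead? The path ends with a reaction energy of -42.0 kcal/mol at ωB97M-V/def2-TZVP//B3LYP-D3(BJ)/def2-SVP in the gas phase, in electronic energy, between the minima at the two ends of the path. The same path shows a reaction energy of -32.7 kcal/mol at B3LYP-D3(BJ)/def2-SVP in the gas phase, in electronic energy, between the minima at the two ends of the path. The relaxed molecules show a reaction energy of -60.2 kcal/mol at ωB97M-V/def2-TZVP//B3LYP-D3(BJ)/def2-SVP in the gas phase, in electronic energy, between the separate, relaxed molecules of the two sides. The blind forecast of -40.0 kcal/mol for the reaction energy in electronic energy between the separate, relaxed molecules of the two sides at ωB97M-V/def2-TZVP//B3LYP-D3(BJ)/def2-SVP in the gas phase proved 20.2 kcal/mol too high.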